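The question: how high is the barrier of the step `C[S@@:2](=[O:5])[S:7][CH:1](c1cccnc1)c1cccnc1>>C[S:2][OH:5].c1cncc([C:1](c2cccnc2)=[S:7])c1`, how long are its breaking bonds at the transition state, and what does that transition state look like? The forecaster could see the structures, the bonds that change, the level and the medium, but it could see no number of the calculation. As drawn, from left to right, this step is a syn elimination of a thiosulfinate over five centres, giving a thiocarbonyl compound and a sulfenic acid.

In the reactant, S2 carries a methyl group and O5 and is bonded to S7. S7 is bonded to C1, and C1 carries H1 and two pyridine rings. As drawn, H1-O5 forms, H1-C1 breaks and S7-S2 breaks, while C1-S7 rises to a double bond and S2-O5 drops to a single bond.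

The forecaster reasoned that two features should ease the step. The sulfur-sulfur bond was thought to be weaker than a carbon-sulfur bond, so stretching it should cost less. The forecaster reasoned that the two pyridine rings on C1 should delocalise any negative or radical character developing there. Conjugation with both rings should help the thiocarbonyl product as well. Against this, the forecaster argued that a carbon-sulfur double bond should be a weak pi bond and that the step should release less energy than an alkene-forming elimination. That should keep the transition state from being very early. The forecaster expected a barrier lowered by the two features. For the geometry, the forecaster expected a stretched H1-C1 bond with H1 roughly midway between C1 and O5. The S7-S2 bond should lengthen from its starting value as well. The forecaster judged bond making and bond breaking to be balanced, so the transition state should be central.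

Now to the calculation. Unless the sentence names something else, read every energy as electronic energy at ωB97M-V/def2-TZVP on geometries from B3LYP-D3(BJ)/def2-SVP in the gas phase and every barrier as measured from the reactant at its lowest located minimum. For this step it yields a barrier of 23.8 kcal/mol at ωB97M-V/def2-TZVP//B3LYP-D3(BJ)/def2-SVP in the gas phase, in electronic energy, above the reactant at its lowest located minimum. The blind forecast of 26.0 kcal/mol for the barrier in electronic energy above the reactant at its lowest located minimum at ωB97M-V/def2-TZVP//B3LYP-D3(BJ)/def2-SVP in the gas phase was 2.2 kcal/mol too high. The step as a whole carries a reaction energy of 15.1 kcal/mol at ωB97M-V/def2-TZVP//B3LYP-D3(BJ)/def2-SVP in the gas phase, in electronic energy, between the separate, relaxed molecules of the two sides.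

Next comes the geometry. For the carbon-hydrogen bond, the path runs from an H1-C1 distance of 1.11 Å at the reactant end of the path to an H1-C1 distance of 1.34 Å at the transition state. The forecast of 1.38 Å for H1-C1 was 0.04 Å too long, which counts as a hit. On the oxygen side, the optimised structure has an H1-O5 distance of 1.25 Å, and the path ends with an H1-O5 distance of 0.98 Å at the product end of the path. For the sulfur-sulfur bond, the corresponding pair is an S7-S2 distance of 2.22 Å at the reactant end of the path and an S7-S2 distance of 2.53 Å at the transition state. The forecast of 2.60 Å for S7-S2 was 0.07 Å too long, which counts as a hit.

The saddle point carries a single imaginary frequency of 1210i cm-1. Of the stretching of the three forming and breaking bonds in the imaginary mode, H1-C1 makes up 51%, and of the stretching of the three forming and breaking bonds in the imaginary mode, S7-S2 makes up 0%.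

What remains is the electronic picture of this saddle point. By bond order is meant the Wiberg bond order in the IAO basis, by charge the IAO charge, at B3LYP-D3(BJ)/def2-SVP. The hydrogen in transit carries 0.16 e on H1 at the reactant end of the path and then 0.24 e on H1 at the transition state. The charge at S2 runs from 0.96 e on S2 at the reactant end of the path to 0.73 e on S2 at the transition state. The charge at O5 runs from -0.80 e on O5 at the reactant end of the path to -0.65 e on O5 at the transition state.

The three bonds that form or break stand at a bond order of 0.43 for H1-O5, a bond order of 0.45 for H1-C1 and a bond order of 0.46 for S7-S2. The bond order of H1-C1 at the transition state, 0.45, and that of S7-S2, 0.46, are about the same. Beside them stand a bond order of 1.25 for C1-S7 at the transition state and a bond order of 1.11 for S2-O5. Along the path the bonds change in one stage. Along the path H1-C1 and H1-O5 change together, and along the path H1-O5 and S7-S2 change together.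

How far along is the saddle point? H1-O5 stands at 49% of its change in bond order at the transition state, and H1-C1 stands at 51% of its change in bond order. S7-S2 stands at 43% of its change in bond order. H1-C1 and H1-O5 are about equally far along at the transition state. The three forming and breaking bonds have made 48% of their change in bond order on average at the transition state. The blind forecast that the transition state would be central holds: this is a central transition state.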